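Notes to self on one pair. Start from the drawing: `[H]/[N:8]=[CH:7]/[CH2:3][CH:2](C)[NH:5]C>>C/[N:5]=[CH:2]/C.[NH2:8][CH:7]=[CH2:3]`. C2 carries a methyl group and N5, and N5 carries a methyl group and H5. C3 is a methylene that links C2 to C7, and C7 is double-bonded to N8, which bears its own hydrogen. In this first reactant C7 carries a hydrogen. The second reactant is `[H]/[N:8]=[C:7](\N)[CH2:3][CH:2](C)[NH:5]C`, where an amino group takes that place on C7. Everything else stays as it was.

In both members N8-H5 forms, N5-H5 breaks and C2-C3 breaks. C2-N5 rises to a double bond, C7-C3 rises to a double bond, and the bond between C7 and N8 drops to a single bond. The reacting atoms form a ring of six atoms at the transition state. The varied group therefore sits directly on a reacting atom, and C7 is bonded to both N8 and C3.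

From the structures the forecaster reasoned that the amino lone pair would push electron density into the double bond to N8 and make N8 more basic. It reasoned that the same lone pair would conjugate with the developing double bond between C3 and C7. A hydrogen on C7 should offer neither effect. The forecaster expected the amino member to have the lower barrier, and it guessed a size for the gap too.

What follows is electronic energy at ωB97M-V/def2-TZVP on geometries from B3LYP-D3(BJ)/def2-SVP in the gas phase wherever nothing else is named, with each barrier counted from the minimum at the reactant end of the path. The blind forecast that the amino member would have the lower barrier does not hold: the barrier in electronic energy above the minimum at the reactant end of the path at ωB97M-V/def2-TZVP//B3LYP-D3(BJ)/def2-SVP in the gas phase for the hydrogen member, 39.4 kcal/mol, is lower than that for the amino member, 41.8 kcal/mol. As for the size of the gap, the blind forecast of 3.0 kcal/mol for the gap by which the amino member would lie below the other, both barriers taken in electronic energy above the minimum at the reactant end of the path at ωB97M-V/def2-TZVP//B3LYP-D3(BJ)/def2-SVP in the gas phase, came out 5.4 kcal/mol too large. With the amino group on C7, the barrier in electronic energy above the minimum at the reactant end of the path at ωB97M-V/def2-TZVP//B3LYP-D3(BJ)/def2-SVP in the gas phase of the amino member lies 2.4 kcal/mol above that of the hydrogen member.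

Now the transition states. For the progress figures, bond orders are Wiberg bond orders in the IAO basis, at B3LYP-D3(BJ)/def2-SVP. The group stands on C7, and C7 is bonded to N8. The bond to ask about next is N8-H5, where the moving hydrogen arrives. N8-H5 at the transition state of the hydrogen member, 1.31 Å, is longer than that bond at the transition state of the amino member, 1.18 Å, and the share of its change in bond order that N8-H5 has made at the transition state of the hydrogen member, 50%, is smaller than that at the transition state of the amino member, 66%.

Then N5-H5, the bond that H5 leaves. N5-H5 at the transition state of the hydrogen member, 1.26 Å, is shorter than that bond at the transition state of the amino member, 1.44 Å, and the share of its change in bond order that N5-H5 has made at the transition state of the amino member, 68%, is larger than that at the transition state of the hydrogen member, 51%.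

Then C2-C3, the carbon-carbon bond that breaks. C2-C3 at the transition state of the hydrogen member, 2.22 Å, is longer than that bond at the transition state of the amino member, 2.06 Å, and the share of its change in bond order that C2-C3 has made at the transition state of the hydrogen member, 61%, is larger than that at the transition state of the amino member, 50%.

Now the two bonds to H5 against each other, one member at a time. N5-H5 at the transition state of the hydrogen member, 1.26 Å, is shorter than N8-H5, 1.31 Å, and N5-H5 and N8-H5 are about equally far along at the transition state of the hydrogen member. N5-H5 at the transition state of the amino member, 1.44 Å, is longer than N8-H5, 1.18 Å, and N5-H5 and N8-H5 are about equally far along at the transition state of the amino member. Setting those two beside the carbon-carbon bond, N8-H5 is further along than C2-C3 at the transition state of the amino member, and at the transition state of the amino member, C2-C3 is less advanced than N5-H5.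

Along the path, the transition state of the hydrogen member is central, and the transition state of the amino member is late.

A second pair of barriers is on hand. The hydrogen member has a barrier of 33.0 kcal/mol in electronic energy above the minimum at the reactant end of the path at B3LYP-D3(BJ)/def2-SVP in the gas phase for the hydrogen member. The amino member has a barrier of 35.8 kcal/mol in electronic energy above the minimum at the reactant end of the path at B3LYP-D3(BJ)/def2-SVP in the gas phase for the amino member.

The other end of the path comes next. The reaction energy in electronic energy between the minima at the two ends of the path at ωB97M-V/def2-TZVP//B3LYP-D3(BJ)/def2-SVP in the gas phase for the amino member, 18.1 kcal/mol, is higher than that for the hydrogen member, 11.0 kcal/mol.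

Does the N8-H5 distance at the transition state go along with the barrier in this pair?

In this pair the lower barrier in electronic energy above the minimum at the reactant end of the path at ωB97M-V/def2-TZVP//B3LYP-D3(BJ)/def2-SVP in the gas phase goes with the longer N8-H5 distance at the transition state.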